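`O=[C:3]=[CH:5]Br.Fc1ccc([CH:6]=[O:2])cc1`

Bromine and one hydrogen sit on C5 of the ketene `O=[C:3]=[CH:5]Br`, and C5 is double-bonded to C3, the central ketene carbon, which also carries a doubly bonded oxygen. The carbonyl partner `Fc1ccc([CH:6]=[O:2])cc1` is an aldehyde: C6 carries one hydrogen, a double bond to O2 and a benzene ring with fluorine para to C6. The product is `O=[C:3]1[C@@H:5](Br)[C@@H:6](c2ccc(F)cc2)[O:2]1`. The step drawn here, read from left to right, is a [2+2] cycloaddition of a ketene with a carbonyl compound to a beta-lactone.

The two reactants are separate molecules, and the product is one molecule holding a four-membered ring. Two bonds are new on the product side: C5-C6 joins the bromine-bearing ketene carbon to the aldehyde carbon, and C3-O2 joins the central ketene carbon to the aldehyde oxygen. No bond is gone outright. C5-C3 drops to a single bond, and C6-O2 drops to a single bond, with each pair of atoms still joined within the ring. C3 becomes the carbonyl carbon of the lactone, and O2 becomes its ring oxygen. C5 and C6 are stereocentres in the product, each drawn with a defined configuration; in the reactants, each is an unsaturated carbon and no stereocentre.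

The comparison is of electronic energies in the gas phase; one set of geometries, optimised at B3LYP-D3(BJ)/def2-SVP, serves both levels; a reaction energy is the difference between the separate, relaxed molecules of the two sides. The reaction energy of this step is -23.9 kcal/mol at B3LYP/def2-SVP, -30.5 kcal/mol at B3LYP-D3(BJ)/def2-SVP; that is a shift of -6.6 kcal/mol. Over 383 counted steps of this class, the median shift is -5.6 kcal/mol, with eight of ten between -7.2 kcal/mol and -4.3 kcal/mol; this step is among those counted and lies inside that span. With a further step of this class in hand, take 5.6 kcal/mol off its reaction energy at B3LYP/def2-SVP to estimate the one at B3LYP-D3(BJ)/def2-SVP; 1.6 kcal/mol is the margin, as far as that span reaches from the median; the margin tells how well the one level can stand in for the other in this class, not how accurate either is. This step by the rule: -23.9 kcal/mol less 5.6 kcal/mol comes to -29.5 kcal/mol; the calculation at B3LYP-D3(BJ)/def2-SVP has -30.5 kcal/mol; the difference, 1.0 kcal/mol, is inside the margin.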